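`[CH:4]#[N+:7][O-:1].C/[CH:6]=[N:5]/c1ccccc1>>C[C@@H:6]1[O:1][N:7]=[CH:4][N:5]1c1ccccc1`

`C[C:4]#[N+:7][O-:1].C/[CH:6]=[N:5]/c1ccccc1>>C[C:4]1=[N:7][O:1][C@H:6](C)[N:5]1c1ccccc1`

Each of the two reactions drawn here, read from left to right, is a 1,3-dipolar cycloaddition of a nitrile oxide to an imine.

The single change between the two structures stands on C4: the hydrogen member has a hydrogen there, the methyl member a methyl group. C4 is the carbon of the nitrile oxide, joined by a triple bond to N7, which carries the formal positive charge and is bonded to O1, which carries the formal negative charge. The second molecule is one imine, identical in both members: C6 bears a methyl group and a hydrogen and is double-bonded to N5, which bears a phenyl ring. Two bonds form in each reaction, C4-N5 and O1-C6, and neither reaction breaks a bond outright. N5-C6 drops to a single bond, and C4-N7, triple as drawn, is a double bond in the product. The varied group is attached directly to a reacting atom: C4 gains a bond to N5, and the hydrogen or methyl group stays on it. Each product is a five-membered ring running O1, N7, C4, N5, C6 and back to O1, with a double bond between N7 and C4, the phenyl ring on N5 and a methyl group on C6, now a stereocentre. The hydrogen member's product has a hydrogen on C4, the methyl member's a methyl group.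

A barrier means, for both members, the height above the separated molecules; all barriers here are electronic energies from one level, B3LYP-D3(BJ)/def2-SVP; no structure is optimised anew in the solvent model: the geometries are the gas-phase ones; gaps of 1.0 kcal/mol or less are left uncalled. In the gas phase the barrier is 8.0 kcal/mol for the hydrogen member and 5.5 kcal/mol for the methyl member, a gap of 2.5 kcal/mol with the methyl member as the lower. The hydrogen member's barrier stands at 9.2 kcal/mol and the methyl member's at 7.2 kcal/mol in a conductor-like polarizable continuum model of toluene; between the two lies a gap of 2.0 kcal/mol, the methyl member being the lower. The change from the gas phase to the conductor-like model of toluene moves the hydrogen member's barrier by +1.2 kcal/mol and the methyl member's by +1.7 kcal/mol; the methyl member's barrier less the hydrogen member's makes a gap of -2.5 kcal/mol before the change and of -2.0 kcal/mol after, a move of 0.5 kcal/mol. Taking the counted pairs of the class together, 69 pairs of 60 reactions, barriers move by 1.3 kcal/mol in the median, gaps by 0.2 kcal/mol, each taken without its sign; in eight of ten pairs the gap moves by 0.9 kcal/mol at most; among the 58 pairs with a called gap in the gas phase the order is the same in the conductor-like model of toluene for 54, the other way round for none and too close to call for 4; the count takes in this pair too. If a further pair of this class is in question, what the gap is in the gas phase serves as the estimate in the conductor-like model of toluene, and eight of ten stay within 0.9 kcal/mol of that; a single barrier is another matter: its median move, 1.3 kcal/mol, is at least twice the gap's, 0.2 kcal/mol; what is counted is what the change of medium does to a pair's gap, not the error of the continuum model. This pair's own move of the gap, 0.5 kcal/mol, lies within the 0.9 kcal/mol that covers eight cases of ten; the pair's order holds: the methyl member has the lower barrier in the gas phase and in the conductor-like model of toluene.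

How often such an estimate holds was counted on some computed cases of the class; for further cases it may hold less often.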